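The bonds to be made and broken are read from the labelled reaction `CC[C:4]1=[CH:6][C@H:8]2[N:7]=[N:3][C@:9]1(C)[N:5]=[N:2]2>>CC[c:4]1[c:9](C)[n:3][n:7][cH:8][cH:6]1.[N:2]#[N:5]`. As drawn, from left to right, this step is a retro-Diels-Alder loss of dinitrogen from the bicyclic adduct of an azine and an alkyne. Two bonds break, C9-N5 and N2-C8, and each joins a ring carbon to a nitrogen. The drawing shows no new bond between atoms that are apart in the reactant. The reactant is a bicycle with C8 and C9 as bridgeheads, linked by three bridges of two atoms each: C6 and C4 joined by a double bond, N7 and N3 joined by a double bond, and N2 and N5 joined by a double bond. C8 bears a hydrogen and C9 a methyl group, while C4 carries the ethyl group and C6 a hydrogen. N2 and N5 leave as dinitrogen, in which N5-N2 rises to a triple bond. The other product is a pyridazine, a six-membered ring of two adjacent nitrogens and four carbons, with the ethyl and methyl groups on adjacent ring carbons. Its ring runs C4, C9, N3, N7, C8, C6. C9-N3, C9-C4, C8-N7 and C8-C6, single in the reactant, gain double-bond character in this ring, and N7-N3 and C4-C6 lose double-bond character in it. Both levels are run on one set of geometries, from B3LYP-D3(BJ)/def2-SVP; each reaction energy is taken between the separate, relaxed molecules of the two sides; the comparison is of electronic energies in the gas phase. This step's reaction energy is -59.1 kcal/mol at B3LYP-D3(BJ)/def2-SVP and -63.2 kcal/mol at B3LYP-D3(BJ)/def2-TZVP; that is a shift of -4.1 kcal/mol. Within the class, over 44 counted steps, shifts run from -4.5 kcal/mol to -4.0 kcal/mol in eight cases of ten, with a median of -4.2 kcal/mol; this step, one of those counted, lies inside that span. For a further step of this class, its reaction energy at B3LYP-D3(BJ)/def2-SVP less 4.2 kcal/mol stands for the one at B3LYP-D3(BJ)/def2-TZVP, allowing 0.3 kcal/mol (how far the span above reaches from its median); such a margin covers the move from one level to the other and says nothing of the error left at the second. For this step the rule yields -59.1 kcal/mol less 4.2 kcal/mol, that is -63.3 kcal/mol; the calculation at B3LYP-D3(BJ)/def2-TZVP has -63.2 kcal/mol, a gap of 0.1 kcal/mol, inside the margin.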